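`CC1(C)[N:8]([CH3:7])[C@@H:4]1C`

What happens when H4-H7 is made and C7-H7 and C4-H4 are broken in `CC1(C)[N:8]([CH3:7])[C@@H:4]1C>>CC1(C)[N+:8]([CH2-:7])=[C:4]1C.[H][H]`, and how does the barrier of that step stand among its like?

A hydrogen-hydrogen bond forms, two carbon-hydrogen bonds break and a carbon-nitrogen single bond becomes a double bond: this pattern the step shares with the other members of its class, steps that start from one molecule, all from two public data sets, all recomputed at one level. The sorting looks at the changing bonds and at which of them share an atom, at nothing beyond in the molecule; the members hold up to 7 non-hydrogen atoms.

The reactant `C[C@H:4]1[N:8]([CH3:7])C1(C)C` is a single molecule built on a three-membered ring of N8, C4 and one unlabelled carbon. N8 is a neutral nitrogen with three single bonds: two in the ring and one to the methyl carbon C7. H7 is one of the three hydrogens on C7. C4 is a stereocentre as drawn, and it carries H4, a methyl group and its two ring bonds. The unlabelled ring carbon, bonded to both N8 and C4, carries two methyl groups. H4 and H7 stand on different carbons, C4 in the ring and C7 outside it, and N8 links those two carbons. C7-H7 breaks, C4-H4 breaks, H4-H7 forms in the same step, and C4-N8 rises to a double bond. At the saddle point the reacting atoms H4, H7, C7, N8 and C4 form a ring of five atoms. The products are dihydrogen, `[H][H]`, and `[CH2-:7][N+:8]1=[C:4](C)C1(C)C`, whose three-membered ring now holds the C4-N8 double bond, with a formal positive charge on N8, a formal negative charge on the methylene end C7, and a methyl group as the one substituent on C4.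

In this class one molecule passes through the saddle point; level, geometries and harmonic frequencies: B3LYP-D3(BJ)/def2-SVP; an ideal gas, 298.15 K, 1 atm; barriers count from the minimum at the reactant end of the path. Zero-point energy, thermal enthalpy and entropy all change on the way up; the first two changes, and minus the temperature times the third, make the electronic barrier a free energy of activation. This step's barrier goes from 79.3 kcal/mol in electronic energy to 73.5 kcal/mol in free energy: by -5.8 kcal/mol. Four in five of 40 counted steps of the class show a correction from -6.7 kcal/mol to -4.6 kcal/mol, median -5.8 kcal/mol; this step's correction lies inside that range. On a further step of the class take 5.8 kcal/mol off the electronic barrier and keep a margin of 1.2 kcal/mol: that held in at least four of five counted steps. For this step the median correction gives 73.5 kcal/mol, the computed barrier 73.5 kcal/mol: a gap of 0.0 kcal/mol, inside the margin. This step's electronic barrier is better taken from ωB97M-V/def2-TZVP, which on the same geometries gives 88.3 kcal/mol.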